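Let us put the whole step on the board: `CN(C)c1ccc(/C=C/[CH:8]=[CH:1]/C(=O)c2ccco2)cc1.C1[CH:2]=[CH:5][CH:4]=[CH:7]1.FC(F)(F)c1cc(NC(=S)NC2CCCCC2)cc(C(F)(F)F)c1>>CN(C)c1ccc(/C=C/[C@H:8]2[C@H:1](C(=O)c3ccco3)[C@H:7]3C[C@@H:2]2[CH:5]=[CH:4]3)cc1.FC(F)(F)c1cc(NC(=S)NC2CCCCC2)cc(C(F)(F)F)c1`.

On seeing these structures the forecaster thought that the two nitrogen-hydrogen groups of the aryl cyclohexyl thiourea should hold the carbonyl oxygen and make the ketone a stronger acceptor.

This is a Diels-Alder reaction of an unsaturated carbonyl compound with a thiourea or squaramide beside it.

We read the drawing together. In the substrate C8 and C1 are the alkene next to the ketone: C1 carries the carbonyl carbon and C8 carries the styryl chain. In the cyclopentadiene C2 and C7 are the two ends of the diene, joined through the ring methylene. Two bonds form, C8-C2 and C1-C7. In the product C8-C1, C2-C5 and C4-C7 are single bonds and C5-C4 is a double bond. The aryl cyclohexyl thiourea stands the same on both sides.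

Now we return to the forecaster's reasoning on the two new bonds. The forecaster reasoned that the ketone should make C8 the electrophilic end. It thought that C1 should gain electron density as enolate character developed. The forecaster expected a clearly asynchronous transition state with C8-C2 the shorter bond and C1-C7 the longer one. It expected the grip on the carbonyl oxygen to widen this imbalance because charge on the ketone and enolate oxygen would be stabilised. The forecaster reasoned that the styryl group on C8 should stabilise developing positive character at that carbon with help from the dimethylamino group at its far end.

How high should the barrier be? The forecaster argued that push-pull conjugation through the aryl-vinyl chain should weaken the electrophilicity of the alkene next to the ketone. It expected the lost conjugation between the styryl unit and the ketone and the disubstituted acceptor to raise the barrier above that of a simple vinyl ketone with cyclopentadiene. It judged that activation by the thiourea should lower the barrier again, and it thought of cyclopentadiene as a reactive, pre-organised diene.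

Now we turn to the calculation. The neural network potential OrbMol v2 produced the coordinates and energies. The potential was fitted to ωB97M-V with def2-TZVPD. Geometries and energies both carry a correction from a small network trained on like steps at the potential's target DFT level. Gas-phase electronic energy is meant, counted from the reactant-side minimum; at the reactant end the molecules lie together as a single complex.

Across the whole step we have a reaction energy of -18.6 kcal/mol from start to end of the path, the products lying together as one complex. The saddle point of this step comes with a barrier of 19.2 kcal/mol. The blind forecast of 19.0 kcal/mol for the barrier was 0.2 kcal/mol too low. Only one starting conformer and arrangement of the partners was followed.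

Next we look at the bonds themselves. Bond orders are Wiberg's, from GFN2-xTB. The calculated saddle point has C8-C2 with a bond order of 0.39 at the saddle and C1-C7 with a bond order of 0.22. Within the substrate it has C8-C1 with a bond order of 1.34. Within the cyclopentadiene portion come C2-C5 with a bond order of 1.41, C5-C4 with a bond order of 1.39 and C4-C7 with a bond order of 1.51.

Now the distances. In the product we find C8-C2 at 1.57 Å at the path's product end and C1-C7 measuring 1.57 Å at the path's product end. The optimised saddle point has C8-C2 of length 2.05 Å. The forecast of 2.05 Å for C8-C2 proved right to the printed digit. The other forming bond appears as C1-C7 measuring 2.36 Å at the saddle. The forecast of 2.65 Å for C1-C7 came out 0.29 Å too long. The drawing leaves out a hydrogen bond from a hydrogen on nitrogen of the aryl cyclohexyl thiourea to a carbonyl oxygen, present at all three points. The carbonyl group on the alkene lies under the diene (endo), and the other approach is not told here.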